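On the left of `CC[N+:7](=[CH2:9])[O-:5].CO[C:4](C)=[CH2:8]>>CC[N:7]1[CH2:9][C@@:4](C)(OC)[CH2:8][O:5]1`, C9 is an unsubstituted methylene end bonded to N7, N7 carries an ethyl group and O5, and the alkene carbon C4 bears a methyl and a methoxy group beside its methylene end C8. C9-C4 and O5-C8 are the two bonds that form. The product ring, as drawn, holds five atoms: N7, C9, C4, C8 and O5.

As drawn, from left to right, this step is a 1,3-dipolar cycloaddition of a nitrone to an alkene.

The forecaster reasoned that the methoxy group on C4 would make C8 the nucleophilic end, which would naturally pair with C9. It reasoned that the path as drawn ran against that pairing, and that C9 would have to bond to a carbon bearing two groups. The forecaster expected a barrier above that of an ordinary nitrone addition for these reasons. The forecaster reasoned that two new sigma bonds would replace a weak dipole and a double bond, so the reaction should still run strongly downhill. Loss of conjugation at the methoxy group and the new quaternary carbon should trim this somewhat.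

For the numbers that follow, here the level is ωB97M-V/def2-TZVP//B3LYP-D3(BJ)/def2-SVP in the gas phase, energies are told in electronic energy and a barrier is measured from the separated molecules, save where something else is named. The calculation puts the step at a 21.7 kcal/mol barrier above the separated molecules, in electronic energy at ωB97M-V/def2-TZVP//B3LYP-D3(BJ)/def2-SVP in the gas phase. The blind forecast of 22.0 kcal/mol for the barrier in electronic energy above the separated molecules at ωB97M-V/def2-TZVP//B3LYP-D3(BJ)/def2-SVP in the gas phase proved 0.3 kcal/mol too high, which counts as a hit.

That is one of several correct values for the same saddle point. Zero-point energy enters next, with a 22.5 kcal/mol barrier above the separated molecules, in electronic energy with zero-point energy at ωB97M-V/def2-TZVP//B3LYP-D3(BJ)/def2-SVP in the gas phase. The enthalpy counterpart is a 22.0 kcal/mol barrier above the separated molecules, in enthalpy at ωB97M-V/def2-TZVP//B3LYP-D3(BJ)/def2-SVP in the gas phase. Passing to free energy, the computed value is a 35.2 kcal/mol barrier above the separated molecules, in free energy (harmonic, 1 atm) at ωB97M-V/def2-TZVP//B3LYP-D3(BJ)/def2-SVP in the gas phase. Treatment of the low modes yields a 35.7 kcal/mol barrier above the separated molecules, in free energy (low modes after Grimme, 1 atm) at ωB97M-V/def2-TZVP//B3LYP-D3(BJ)/def2-SVP in the gas phase.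

The standard state of a free energy names the reference at which each species is counted: for dissolved species a fixed molar concentration, for gases a fixed pressure. With the first of these references, the harmonic treatment gives a 33.3 kcal/mol barrier above the separated molecules, in free energy (harmonic, 1 M) at ωB97M-V/def2-TZVP//B3LYP-D3(BJ)/def2-SVP in the gas phase, and the low-mode treatment gives a 33.8 kcal/mol barrier above the separated molecules, in free energy (low modes after Grimme, 1 M) at ωB97M-V/def2-TZVP//B3LYP-D3(BJ)/def2-SVP in the gas phase.

The count may also begin elsewhere, at the minimum where the two partners already lie side by side. From that zero the calculation finds a 21.6 kcal/mol barrier above the complex of the two partners, in electronic energy at ωB97M-V/def2-TZVP//B3LYP-D3(BJ)/def2-SVP in the gas phase. The corresponding free-energy value is a 24.9 kcal/mol barrier above the complex of the two partners, in free energy (harmonic, 1 atm) at ωB97M-V/def2-TZVP//B3LYP-D3(BJ)/def2-SVP in the gas phase. Counted from the complex of the two partners the barrier in electronic energy at B3LYP-D3(BJ)/def2-SVP in the gas phase is 2.3 kcal/mol higher than counted from the separated molecules. One caution: in a basis of this size each partner borrows the other's basis functions once the two are close, which lowers the complex and the transition state by a few kcal/mol against the separated molecules (basis-set superposition).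

What remains is where the step leads. The step has a reaction energy of -26.7 kcal/mol between the separate, relaxed molecules of the two sides, in electronic energy at ωB97M-V/def2-TZVP//B3LYP-D3(BJ)/def2-SVP in the gas phase. The path shows a reaction energy of -26.6 kcal/mol between the minima at the two ends of the path, in electronic energy at ωB97M-V/def2-TZVP//B3LYP-D3(BJ)/def2-SVP in the gas phase. The same path carries a reaction energy of -20.4 kcal/mol between the minima at the two ends of the path, in electronic energy at B3LYP-D3(BJ)/def2-SVP in the gas phase. The blind forecast of -28.0 kcal/mol for the reaction energy in electronic energy between the separate, relaxed molecules of the two sides at ωB97M-V/def2-TZVP//B3LYP-D3(BJ)/def2-SVP in the gas phase proved 1.3 kcal/mol too low, which counts as a hit.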